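The forecaster's first thought goes to the two structures we have on the board: `Fc1cc(F)cc([C@H:2]([CH:8]=[CH2:1])[O:5][C:3](C(F)(F)F)=[NH:7])c1>>Fc1cc(F)cc(/[CH:2]=[CH:8]/[CH2:1][NH:7][C:3](C(F)(F)F)=[O:5])c1`. As drawn, from left to right, this step is a [3,3]-sigmatropic rearrangement of an allylic imidate to an amide (the Overman type). Let us read the drawing together, slowly. O5-C2 breaks and N7-C1 forms. C8-C1 drops to a single bond, and C2-C8 rises to a double bond. On the other side of the molecule, N7-C3 drops to a single bond and C3-O5 rises to a double bond. C2 carries the aryl ring with its two fluorines, and C3 carries the trifluoromethyl group.

The forecaster reasoned that forming an amide from an imidate should give the step a strong drive. It reasoned that the new alkene, conjugated with the aryl ring, should add to that drive. The forecaster thought the aryl ring would stabilise positive charge on C2 as the carbon-oxygen bond loosened. It expected a somewhat dissociative transition state from this. The forecaster assumed the two fluorines would temper that help a little. It reasoned that the trifluoromethyl group would make the nitrogen less nucleophilic. The forecaster concluded that these two effects should keep the barrier up.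

On the geometry, the forecaster pictured the forming bond at a distance typical of such a transition state. It expected the benzylic position to let the breaking bond stretch beyond the forming one. The forecaster judged that the breaking bond should be well on its way and the forming bond moderately so. It also judged the drive to be short of extreme, and it concluded that the transition state should be central.

That is the reasoning from the structures. Now we turn to the calculation and take one question at a time, beginning with the geometry. At the transition state the reacting atoms O5, C3, N7, C1, C8 and C2 form a ring of six atoms, lying roughly as in the chair form of cyclohexane. This structure has a single imaginary frequency of 321i cm-1.

We begin with the bond that breaks. The reactant holds O5-C2 measuring 1.44 Å at the reactant end of the path, and the transition state has O5-C2 measuring 2.03 Å at the transition state. The forecast of 2.30 Å for O5-C2 is 0.27 Å longer than the calculated value. Next we look at the bond that forms. The product holds N7-C1 measuring 1.45 Å at the product end of the path, and the transition state has N7-C1 measuring 2.35 Å at the transition state. The forecast of 2.05 Å for N7-C1 is 0.30 Å shorter than the calculated value.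

We stay at the top of the barrier and ask how the motion is shared. N7-C1 makes up 53% of the stretching of the two forming and breaking bonds in the imaginary mode, and O5-C2 makes up 47% of the stretching of the two forming and breaking bonds in the imaginary mode.

How far have the bonds come by this point? Bond orders are Wiberg bond orders in the IAO basis and charges are IAO charges, at B3LYP-D3(BJ)/def2-SVP. The transition state shows C3-O5 with a bond order of 1.37 at the transition state and N7-C3 with a bond order of 1.58. Along the three carbons we read C2-C8 with a bond order of 1.33 and C8-C1 with a bond order of 1.60. For the two bonds at the heart of the step, O5-C2 stands at 64% of its change in bond order, and N7-C1 stands at 23% of its change in bond order. On average the two forming and breaking bonds stand at 43% of their change in bond order. The blind forecast that the transition state would be central holds: this is a central transition state. Along the path N7-C1 lags behind O5-C2, and the path runs in one stage.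

Now the charges, atom by atom. For the oxygen, the reactant has a charge of -0.33 e on O5 at the reactant end of the path, and the transition state has a charge of -0.45 e on O5 at the transition state. Moving round the ring to the nitrogen, the reactant has a charge of -0.41 e on N7 at the reactant end of the path, and the transition state has a charge of -0.45 e on N7 at the transition state.

The energies come last, held back until the geometry stood on the board. Here the level is ωB97M-V/def2-TZVP//B3LYP-D3(BJ)/def2-SVP in the gas phase, energies are told in electronic energy and a barrier is measured from the reactant at its lowest located minimum, save where something else is named. The step as a whole comes out with a reaction energy of -18.6 kcal/mol at ωB97M-V/def2-TZVP//B3LYP-D3(BJ)/def2-SVP in the gas phase, in electronic energy, between the reactant and the product, each at its lowest located minimum. For the climb to the transition state we have a barrier of 34.1 kcal/mol at ωB97M-V/def2-TZVP//B3LYP-D3(BJ)/def2-SVP in the gas phase, in electronic energy, above the reactant at its lowest located minimum. The blind forecast of 26.0 kcal/mol for the barrier in electronic energy above the reactant at its lowest located minimum at ωB97M-V/def2-TZVP//B3LYP-D3(BJ)/def2-SVP in the gas phase lies 8.1 kcal/mol under the calculated value.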